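The forecaster pictured the reacting atoms as one cyclic array. Here is the step as drawn: `C[C:6](=[NH:2])[O:4][CH2:9]/[CH:5]=[CH:3]/c1cccnc1>>C[C:6]([NH:2][C@@H:3](c1cccnc1)[CH:5]=[CH2:9])=[O:4]`. As drawn, from left to right, this step is a [3,3]-sigmatropic rearrangement of an allylic imidate to an amide (the Overman type).

I read the labels. N2 is the imine nitrogen, double-bonded to C6. C6 carries a methyl group and O4. O4 is joined to the methylene carbon C9. C9 is joined to C5, C5 is double-bonded to C3, and C3 carries the pyridine ring. N2 and C3 are the two ends of my chain. N2-C3 forms. O4-C9 breaks. C6-O4 rises to a double bond, and N2-C6 drops to a single bond. C9-C5 rises to a double bond, and C5-C3 drops to a single bond. The reacting atoms form a ring of six atoms, and at the transition state they lie in a chair. I commit to this reading.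

Now I follow the forecaster. The forecaster reasoned that the change to an amide would be a clear gain. It concluded that the transition state need not lie late. The forecaster expected the pyridine ring on C3 to lose part of its conjugation with the alkene at the transition state. It reasoned that the same ring would help C3 as the new bond formed. The forecaster judged that the ring would lower the barrier a little. The forecaster argued that an aryl group on C3 would stretch O4-C9 further than in the unsubstituted parent. It reasoned that N2-C3 would stay longer too. The forecaster concluded that the transition state would lean to neither end of the path.

Now the calculation. I begin with the bond that breaks. The reactant has O4-C9 measuring 1.44 Å at the reactant end of the path. The optimised transition state has O4-C9 measuring 1.98 Å at the transition state, and the forecast of 2.00 Å for O4-C9 is 0.02 Å longer than the calculated value and counts as a hit.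

I move to the bond that forms. The product has N2-C3 measuring 1.47 Å at the product end of the path. Back at the transition state, the same bond shows N2-C3 measuring 2.16 Å at the transition state, and the forecast of 2.25 Å for N2-C3 is 0.09 Å longer than the calculated value and counts as a hit.

I want bond orders now. By bond order is meant the Wiberg bond order in the IAO basis, by charge the IAO charge, at B3LYP-D3(BJ)/def2-SVP. The transition state carries an N2-C3 bond order of 0.32 at the transition state and an O4-C9 bond order of 0.37. Around the amide part of the ring I read a C6-O4 bond order of 1.38 and an N2-C6 bond order of 1.51. The allyl part has a C9-C5 bond order of 1.46 and a C5-C3 bond order of 1.42.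

Charges next. O4 carries -0.34 e on O4 at the reactant end of the path and -0.45 e on O4 at the transition state. N2 carries -0.52 e on N2 at the reactant end of the path and -0.47 e on N2 at the transition state.

How far have the two main bonds come? N2-C3 has made 34% of its change in bond order, and O4-C9 has made 60% of its change in bond order. The two forming and breaking bonds have made 47% of their change in bond order on average. The ring shows a synchronicity of 0.72 at the transition state. The blind forecast that the transition state would be central holds: the saddle point is central. Along the path the bonds change in one stage.

Last comes the height. What follows is electronic energy at ωB97M-V/def2-TZVP on geometries from B3LYP-D3(BJ)/def2-SVP in the gas phase, with each barrier counted from the minimum at the reactant end of the path, wherever nothing else is named. The step ends with a reaction energy of -10.9 kcal/mol in electronic energy between the minima at the two ends of the path at ωB97M-V/def2-TZVP//B3LYP-D3(BJ)/def2-SVP in the gas phase. Now the climb itself. The barrier in electronic energy above the minimum at the reactant end of the path in the gas phase, always with the saddle point and the minima on both sides as optimised at B3LYP-D3(BJ)/def2-SVP, comes to 37.1 kcal/mol at B3LYP-D3(BJ)/def2-SVP, 39.7 kcal/mol at B3LYP/6-31G(d), 36.1 kcal/mol at B3LYP-D3(BJ)/6-31G(d), 39.0 kcal/mol at PBE0-D3(BJ)/def2-TZVP and 41.3 kcal/mol at ωB97M-V/def2-TZVP. The blind forecast of 27.0 kcal/mol for the barrier in electronic energy above the minimum at the reactant end of the path at ωB97M-V/def2-TZVP//B3LYP-D3(BJ)/def2-SVP in the gas phase lies 14.3 kcal/mol under the calculated value.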